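What the forecaster could see was the drawing: the two structures, the bonds that change, the level, the medium and what was asked. What it could not see was any number of the calculation. The drawing is `Fc1ccccc1-c1cc[n:5]cc1.[CH2:2]1[O:1][O:6]1>>Fc1ccccc1-c1cc[n+:5]([O-:1])cc1.[CH2:2]=[O:6]`. The step drawn here, read from left to right, is an oxidation of a pyridine at nitrogen to its N-oxide by a dioxirane. Partner A is `Fc1ccccc1-c1cc[n:5]cc1`, which bears N5, and partner B is `[CH2:2]1[O:1][O:6]1`, which bears O1, C2 and O6. Partner A holds two six-membered rings joined by a single bond, and a fluorine sits on one of them beside the junction. Partner B is a three-membered ring of one carbon and two oxygens. As drawn, N5-O1 forms, while O1-O6 and O1-C2 break. O1 stays on N5 in `[O-][n+]1ccc(-c2ccccc2F)cc1`, and C2 and O6 leave as `C=O`.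

The forecaster reasoned that the pyridine nitrogen would act as the nucleophile and attack O1. It thought the ortho fluorine would make N5 a little less nucleophilic, but a pyridine lone pair should still be a good nucleophile. The forecaster judged the unsubstituted oxidant to be especially reactive. The forecaster argued that a weak oxygen-oxygen bond and a strongly downhill overall change should keep the barrier low. The barrier should come out a little higher when counted from the complex of the two partners. The forecaster concluded that such a step should reach its transition state before the midpoint. At that point O1-O6 should be stretched only moderately beyond its resting length. N5-O1 should still be long and should lie well short of its final length.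

Turning to the calculation, the level is B3LYP-D3(BJ)/def2-SVP in the gas phase, the energies are given in electronic energy and a barrier is counted from the complex of the two partners, unless something else is named. The path has a single stage. The overall change comes to a -37.4 kcal/mol reaction energy at B3LYP-D3(BJ)/def2-SVP in the gas phase, in electronic energy, between the minima at the two ends of the path. Barrier heights come next. Three further functionals give a barrier of 29.8 kcal/mol at M06-2X/6-31G(d)//B3LYP-D3(BJ)/def2-SVP in the gas phase, in electronic energy, above the complex of the two partners, a barrier of 18.4 kcal/mol at PBE0-D3(BJ)/def2-TZVP//B3LYP-D3(BJ)/def2-SVP in the gas phase, in electronic energy, above the complex of the two partners and a barrier of 24.4 kcal/mol at ωB97X-D/def2-SVP//B3LYP-D3(BJ)/def2-SVP in the gas phase, in electronic energy, above the complex of the two partners. For the same step the calculation then gives a barrier of 9.7 kcal/mol at B3LYP-D3(BJ)/def2-SVP in the gas phase, in electronic energy, above the separated molecules. Its companion figure is a barrier of 16.3 kcal/mol at B3LYP-D3(BJ)/def2-SVP in the gas phase, in electronic energy, above the complex of the two partners, and the blind forecast of 9.0 kcal/mol for the barrier in electronic energy above the complex of the two partners at B3LYP-D3(BJ)/def2-SVP in the gas phase proved 7.3 kcal/mol too low. Keep basis-set superposition in mind: with a double-zeta basis, partners that sit close use each other's basis functions, so the complex and the saddle point both come out a few kcal/mol too low relative to the separated molecules.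

What does the geometry of the saddle point cost each partner? The electronic distortion energy of partner A at B3LYP-D3(BJ)/def2-SVP in the gas phase, 1.5 kcal/mol, is smaller than that of partner B, 32.9 kcal/mol. Set beside this stands an electronic interaction energy of -24.8 kcal/mol between the two distorted partners at the transition state at B3LYP-D3(BJ)/def2-SVP in the gas phase.

The lengths of the changing bonds come next. The optimised structures give N5-O1 at 1.27 Å at the product end of the path, set against N5-O1 at 1.77 Å at the transition state. The forecast of 1.95 Å for N5-O1 proved 0.18 Å too long. For the breaking bond they give O1-O6 at 1.49 Å at the reactant end of the path, set against O1-O6 at 1.95 Å at the transition state. The forecast of 1.90 Å for O1-O6 proved 0.05 Å too short, which counts as a hit. The remaining ring bond has O1-C2 at 1.38 Å at the reactant end of the path, set against O1-C2 at 1.45 Å at the transition state.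

What of the electrons? The charges are IAO charges and the bond orders are of Wiberg's kind, in the IAO basis. The nitrogen shows N5 with a charge of -0.29 e at the reactant end of the path, set against N5 with a charge of -0.01 e at the transition state. The departing oxygen shows O6 with a charge of -0.23 e at the reactant end of the path, set against O6 with a charge of -0.49 e at the transition state. Between the molecules, partner A has given up 0.48 e of charge at the transition state, and partner B has taken up 0.48 e of charge at the transition state.

How far have the bonds come at the saddle point? Among the bond orders stand N5-O1 with a bond order of 0.51 at the transition state, O1-O6 with a bond order of 0.44 and O1-C2 with a bond order of 0.83. The ring bond that remains has O6-C2 with a bond order of 1.19. N5-O1 has covered 41% of the way to its product bond order, O1-O6 has covered 56% of the way to its product bond order and O1-C2 has covered 14% of the way to its product bond order. Along the path O1-O6 changes before O1-C2. On average the three forming and breaking bonds stand at 37% of their change in bond order at the transition state, and the blind forecast that the transition state would be early holds: the saddle point is early. This step's reaction energy is better taken from ωB97M-V/def2-TZVP, which on the same geometries gives -30.2 kcal/mol.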